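A review of this case can start from what the drawings show. The molecule `[CH2:2]=[N+:9](C)[N-:6]C(=O)OC` carries a methoxycarbonyl group on N6, a methyl group on N9 and a methylene end, C2, on N9. It meets a terminal alkyne, and the two reactions differ at one place. The methoxymethyl member uses the alkyne `C#CCOC` and the cyclopropyl member uses the alkyne `C#CC1CC1`. As drawn, the first reaction is `COC(=O)[N-:6][N+:9](C)=[CH2:2].COC[C:7]#[CH:5]>>COC[C:7]1=[CH:5][CH2:2][N:9](C)[N:6]1C(=O)OC` and the second is `COC(=O)[N-:6][N+:9](C)=[CH2:2].C1CC1[C:7]#[CH:5]>>COC(=O)[N:6]1[N:9](C)[CH2:2][CH:5]=[C:7]1C1CC1`. In both drawings the new bonds are C2-C5 and N6-C7. The varied group stands on C7, an atom that gains a bond.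

The forecaster reasoned that the barrier would depend mainly on the strength of the alkyne as an acceptor and on the access of N6 to C7. It reasoned that the cyclopropyl ring would donate into the triple bond and would stand rigidly in the path of N6. The methoxymethyl group should exert a mild inductive pull, and its chain should swing clear of the incoming nitrogen. The forecaster expected both effects to point the same way. It concluded that the methoxymethyl alkyne would have the lower barrier, and it guessed a figure for the gap.

Energies are given in electronic energy at ωB97M-V/def2-TZVP//B3LYP-D3(BJ)/def2-SVP in the gas phase and a barrier is counted from the separated molecules, unless something else is named. On the order of the two members, the blind forecast that the methoxymethyl member would have the lower barrier holds: the barrier in electronic energy above the separated molecules at ωB97M-V/def2-TZVP//B3LYP-D3(BJ)/def2-SVP in the gas phase for the methoxymethyl member, 4.7 kcal/mol, is lower than that for the cyclopropyl member, 6.3 kcal/mol. The blind forecast of 1.5 kcal/mol for the gap by which the methoxymethyl member would lie below the other, both barriers taken in electronic energy above the separated molecules at ωB97M-V/def2-TZVP//B3LYP-D3(BJ)/def2-SVP in the gas phase, came out 0.1 kcal/mol too small, which counts as a hit. From one member to the other, the barrier in electronic energy above the separated molecules at ωB97M-V/def2-TZVP//B3LYP-D3(BJ)/def2-SVP in the gas phase of the cyclopropyl member lies 1.6 kcal/mol above that of the methoxymethyl member.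

The next question concerns the two transition states. The bond orders are of Wiberg's kind, in the IAO basis and the charges are IAO charges, at B3LYP-D3(BJ)/def2-SVP. In the calculation, the transition state is early in both members. The atom to examine next is C7, the carrier of the varied group. The methoxymethyl member shows a charge of 0.01 e on C7 at the transition state of the methoxymethyl member, and the cyclopropyl member shows a charge of 0.03 e on C7 at the transition state of the cyclopropyl member. For the other measures of the saddle point, the two members are about the same in the mean share of their change in bond order that the two forming bonds have made, the charge on C2, the charge on N6, the charge on C5 and the synchronicity, all at the transition state.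

The step ends at the products `COCC1=CCN(C)N1C(=O)OC` and `COC(=O)N1C(C2CC2)=CCN1C`. Here the reaction energy in electronic energy between the separate, relaxed molecules of the two sides at ωB97M-V/def2-TZVP//B3LYP-D3(BJ)/def2-SVP in the gas phase for the methoxymethyl member, -68.4 kcal/mol, is lower than that for the cyclopropyl member, -66.4 kcal/mol. For the same two saddle points, the barrier in electronic energy above the separated molecules at B3LYP-D3(BJ)/def2-SVP in the gas phase for the cyclopropyl member, 0.9 kcal/mol, is higher than that for the methoxymethyl member, -0.5 kcal/mol.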